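`C[C:8]([CH:2]=[CH2:5])=[CH2:9].O=C1NC(=O)[CH:1]=[CH:4]1>>C[C:8]1=[CH:2][CH2:5][C@@H:4]2C(=O)NC(=O)[C@@H:1]2[CH2:9]1`

`CS(=O)(=O)[C:8]([CH:2]=[CH2:5])=[CH2:9].O=C1NC(=O)[CH:1]=[CH:4]1>>CS(=O)(=O)[C:8]1=[CH:2][CH2:5][C@H:4]2C(=O)NC(=O)[C@H:1]2[CH2:9]1`

Read from left to right, both reactions drawn here are of one class: each is a Diels-Alder reaction.

Same in both: the dienophile is maleimide, a five-membered imide ring with two carbonyls and the C4-C1 double bond between them. The diene has the same four-carbon chain in both reactions as well, running C9, C8, C2, C5, with double bonds at C8-C9 and C5-C2 and a single bond at C2-C8 between them. C9 and C5 are its methylene ends, and C8 and C2 its inner carbons.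

Two bonds form, C5-C4 and C9-C1, each joining a methylene end of the diene to an alkene carbon of the dienophile. The drawing has no bond that breaks outright: C5-C2, C8-C9 and C4-C1 each drop to a single bond, and C2-C8 rises to a double bond.

The one change is the group on C8: a methyl group in the methyl member, and in the methylsulfonyl member a methylsulfonyl group, attached through a sulfur that carries two oxygens and a methyl. C8 forms no new bond itself. It sits right next to C9, which does, and it is one end of the ring double bond in the product.

Each product is bicyclic: a new six-membered ring of C9, C8, C2, C5, C4 and C1, fused along C4-C1 to the intact imide ring, with the group still on C8. C4 and C1 are drawn as stereocentres in both products.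

Every barrier below is an electronic energy in the gas phase; the two barriers have the same kind of zero: the separated molecules; no structure is optimised anew for either level: the geometries are those of B3LYP-D3(BJ)/def2-SVP; which barrier is the lower is said only for gaps over 1.0 kcal/mol.

At B3LYP-D3(BJ)/def2-SVP the calculation gives 8.8 kcal/mol for the methyl member and 6.1 kcal/mol for the methylsulfonyl member, a gap of 2.7 kcal/mol with the methylsulfonyl member as the lower.

At ωB97M-V/def2-TZVP, the methyl member has a barrier of 15.4 kcal/mol and the methylsulfonyl member one of 12.6 kcal/mol; the methylsulfonyl member's is the lower by 2.8 kcal/mol.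

The methyl member's barrier moves by +6.6 kcal/mol from B3LYP-D3(BJ)/def2-SVP to ωB97M-V/def2-TZVP, the methylsulfonyl member's by +6.5 kcal/mol; the gap, the methylsulfonyl member's barrier less the methyl member's, goes from -2.7 kcal/mol to -2.8 kcal/mol: a move of 0.1 kcal/mol.

Taking the counted pairs of the class together, 3,504 pairs of 3,747 reactions, a single barrier moves by a median of 6.8 kcal/mol, the gap of a pair by a median of 0.4 kcal/mol, signs left aside; eight of ten gaps stay within 0.8 kcal/mol; the order that is called at B3LYP-D3(BJ)/def2-SVP, in 2,050 pairs, stands at ωB97M-V/def2-TZVP in 1,708, is turned round in 3 and is too close to call in 339; this pair is one of those counted.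

For a further pair of this class, the gap at B3LYP-D3(BJ)/def2-SVP stands for the gap at ωB97M-V/def2-TZVP, give or take 0.8 kcal/mol in eight cases of ten; a single barrier is another matter: its median move, 6.8 kcal/mol, is at least twice the gap's, 0.4 kcal/mol; the 0.8 kcal/mol comes from the spread of the gaps' moves and says nothing of the error of either level.

With 0.1 kcal/mol, the move of this pair's gap lies within the allowance of 0.8 kcal/mol; the methylsulfonyl member has the lower barrier at B3LYP-D3(BJ)/def2-SVP and at ωB97M-V/def2-TZVP alike: the order holds.

How often such an estimate holds was counted on some computed cases of the class; for further cases it may hold less often.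

The members are compared by their exo transition states, and the endo ones are left out.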